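`CC(C)Cc1cccc[c:3]1[N+:4]#[C-:2]`

The bonds to deal with are C3-C2, which forms, and C3-N4, which breaks, and the whole change reads like this: `CC(C)Cc1cccc[c:3]1[N+:4]#[C-:2]>>CC(C)Cc1cccc[c:3]1[C:2]#[N:4]`.

As drawn, from left to right, this step is a rearrangement of an isocyanide to a nitrile.

I read a drawing like this one by asking what hangs on what. The starting material is an aryl isocyanide. Its benzene ring is a ring of six carbons, and it carries two groups on neighbouring positions: an isobutyl group and the isocyano group. Ring carbon C3 holds the isocyano group through N4, and N4 is tied to the terminal carbon C2 by a triple bond. As drawn, N4 carries a formal plus charge and C2 a formal minus charge.

The product is an aryl nitrile, with the same ring and the same isobutyl group. Now C2 sits on C3 and N4 is the end atom of the cyano group, with a triple bond still drawn between C2 and N4. Neither of these atoms carries a formal charge in this structure. So the two atoms swap their order on the ring: the atom that was outside is now attached, and the atom that was attached is now outside.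

Counting the change is short work. One bond forms, C3-C2, and one bond breaks, C3-N4. Both involve C3, the one ring atom in play, and C2 and N4 stay bonded to each other from one side of the arrow to the other. Nothing from outside enters, and the atom count stays as it is: the two species are isomers.

What stands next to the reacting atoms? C3 has two ring neighbours. One is the ring carbon that bears the isobutyl group, and the other carries a hydrogen. The isobutyl group is attached through its methylene carbon, which bears a carbon with two methyl groups. The remaining ring positions carry hydrogens too. The isobutyl group thus stands on the ring carbon right beside the one that exchanges its partner.

Energies are electronic, at B3LYP-D3(BJ)/def2-SVP in the gas phase, counted from the minimum at the reactant end of the path; how far a bond has come means the share made of its change in Wiberg bond order between the path's two ends.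

The step has a barrier of 42.1 kcal/mol and a reaction energy of -19.1 kcal/mol.

At the saddle point C3-C2 measures 1.64 Å (bond order 0.70) and C3-N4 measures 1.81 Å (bond order 0.43).

There the two forming and breaking bonds have come 62% of their way on the mean; in its class, 195 steps computed alike, the median is 61% and eight of ten lie between 53% and 62%: this step lies at the upper edge of that span.

Three classes, computed alike and ordered by their median reaction energies, each with that median and, behind it, the median of how far the bonds have come at its saddle points: 405 steps of the kind a 1,3-dipolar cycloaddition of a sulfine (a thiocarbonyl oxide) to an alkyne: -57.5 kcal/mol, 30%; this step's own class, 195 steps: -19.3 kcal/mol, 61%; 632 steps of the kind an electrocyclic ring opening of a cyclobutenone to a vinylketene: -1.5 kcal/mol, 59%. At the more reliable ωB97M-V/def2-TZVP the median reaction energy for the 1,3-dipolar cycloaddition of a sulfine to an alkyne would be about -50 kcal/mol in place of -57.5 kcal/mol.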